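Which bonds are made and broken in the step `C[CH:4](C)[CH:5](O)[C:9](N)=O>>C[C:4](C)=[CH:5]O.N[CH:9]=O`, and how high is its barrier? A carbon-hydrogen bond forms, a carbon-carbon bond breaks, a carbon-hydrogen bond breaks and a carbon-carbon single bond becomes a double bond: this pattern the step shares with the other members of its class, steps that start from one molecule, all from two public data sets, all recomputed alike. For the class it counts which bonds change and which of them share an atom, nothing else in the molecule; no member has more than 10 non-hydrogen atoms.

C9-H4 is the bond to be made; C4-H4 and C5-C9 are the bonds to be broken. The reactant is a single molecule, a primary amide. Its carbonyl carbon C9 carries the doubly bonded oxygen and the amino group and is joined to C5. C5 bears a hydroxyl group and one hydrogen, and its remaining bond goes to C4. C4 bears two methyl groups and the hydrogen H4. C4 and C9 are both neighbours of C5 and are not bonded to each other, so H4 has to pass from one carbon to a carbon that is not its neighbour. At the saddle point the reacting atoms H4, C4, C5 and C9 form a ring of four atoms. Breaking C5-C9 splits the one molecule into two. The products are an enol, in which C5-C4 has risen to a double bond with the hydroxyl group on C5 and both methyl groups on C4, and formamide, in which C9 bears the former H4.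

Electronic energies in the gas phase, barriers from the minimum at the reactant end of the path; both levels on geometries from B3LYP-D3(BJ)/def2-SVP. 97.2 kcal/mol at B3LYP-D3(BJ)/def2-SVP, 98.9 kcal/mol at ωB97M-V/def2-TZVP: this step's barrier moves by +1.7 kcal/mol between the two. Eight of ten of the 309 steps of its class computed alike show a move between +0.1 kcal/mol and +5.4 kcal/mol, with a median of +2.7 kcal/mol: this step lies inside that span. The barrier at ωB97M-V/def2-TZVP of a next step computed alike is estimated by its barrier at B3LYP-D3(BJ)/def2-SVP with the class's median added, give or take 2.7 kcal/mol: the sum lay that near in eight of ten or more of the steps counted. Two distances for this step: 1.7 kcal/mol between its barriers at B3LYP-D3(BJ)/def2-SVP and at ωB97M-V/def2-TZVP as they stand, 1.0 kcal/mol once the median is added (99.9 kcal/mol): the latter is within the allowance. This step is itself among the 309 steps counted.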